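`CC[C:6]#[N+:2][N-:4]C.C/[CH:5]=[CH:7]/CO`

C6-C7 and N4-C5 are the two bonds that have to be made in `CC[C:6]#[N+:2][N-:4]C.C/[CH:5]=[CH:7]/CO>>CC[C:6]1=[N:2][N:4](C)[C@@H:5](C)[C@@H:7]1CO`. Every atom on the left turns up on the right. The step drawn here, read from left to right, is a 1,3-dipolar cycloaddition of a nitrile imine to an alkene.

Take the partners one at a time. In `CC[C:6]#[N+:2][N-:4]C` an ethyl group is attached to C6 and a methyl group to N4, and N2 stands between them. C6 and N2 share a triple bond as drawn, N2 carries a formal plus charge and N4 a formal minus charge. In `C/[CH:5]=[CH:7]/CO` C5 carries a methyl group, C7 carries a hydroxymethyl group, and the two carbons share a double bond.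

On the right stands `CC[C:6]1=[N:2][N:4](C)[C@@H:5](C)[C@@H:7]1CO`, with the formal charges gone. The drawn product holds a five-membered ring. Going round it from C6, the atoms are N2, N4, C5 and C7, and C7 links back to C6. C7-C5 drops to a single bond. C6-N2 is drawn double on this side. C6 keeps its ethyl group and carries no hydrogen, N4 keeps its methyl group and now has bonds to N2, C5 and that methyl carbon, and C5 and C7 each carry one hydrogen and are drawn as stereocentres.

What I want from the calculation is a route from the left-hand structures to the right-hand one, with energies and distances at each stop. Unless something else is named, an energy here is an electronic energy at B3LYP-D3(BJ)/def2-SVP in the gas phase and a barrier is counted from the complex of the two partners. Charges are IAO charges and bond orders are Wiberg bond orders in the IAO basis.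

Take the two pairs of atoms that have to join, C6 with C7 and N4 with C5: 1% of the way along the stretch of the path in which the bonds change, the electronic energy at B3LYP-D3(BJ)/def2-SVP in the gas phase lies 4.1 kcal/mol above the complex of the two partners; C6-C7 measures 2.68 Å (bond order 0.06), N4-C5 measures 2.74 Å (0.06).

Where does the transition state lie? The transition state comes at 32% of the stretch of the path in which the bonds change. How high is the climb to it? The climb comes out as a barrier that comes to 7.4 kcal/mol in electronic energy above the complex of the two partners at B3LYP-D3(BJ)/def2-SVP in the gas phase. Beside it stands a barrier that comes to 9.6 kcal/mol in electronic energy above the complex of the two partners at ωB97M-V/def2-TZVP//B3LYP-D3(BJ)/def2-SVP in the gas phase.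

Is this transition state early or late? Early or late is judged here by the bond orders: on average the two forming bonds have come 22% of their way at the transition state (early under 40%, late over 60%), which makes it early; the place on the way, in per cent of the stretch, is a second measure. Along the path the bonds change in one stage.

The atoms to watch stay the same: C6 with C7, and N4 with C5. Then, 76% of the way along the stretch of the path in which the bonds change, the electronic energy at B3LYP-D3(BJ)/def2-SVP in the gas phase lies 19.1 kcal/mol below the complex of the two partners; C6-C7 measures 1.77 Å (bond order 0.84), N4-C5 measures 1.94 Å (0.72). At 76% of that stretch the path is not yet at its end: the energy there lies 41.9 kcal/mol above the minimum at the product end of the path. The calculation puts the step at a reaction energy of -61.0 kcal/mol in electronic energy between the minima at the two ends of the path at B3LYP-D3(BJ)/def2-SVP in the gas phase.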